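`C/[N+:2]([O-:5])=[CH:9]/C1CC1.C1CC1[N:6]=[CH2:1]`

Five atoms make up the ring in which the bonds change: C9, N2 and O5 from one molecule, C1 and N6 from the other. The step as drawn is `C/[N+:2]([O-:5])=[CH:9]/C1CC1.C1CC1[N:6]=[CH2:1]>>C[N:2]1[O:5][CH2:1][N:6](C2CC2)[C@H:9]1C1CC1`.

In `C/[N+:2]([O-:5])=[CH:9]/C1CC1`, N2 carries a formal positive charge and a methyl group, O5 carries a formal negative charge, and a double bond joins N2 to C9, which bears a cyclopropyl group. In `C1CC1[N:6]=[CH2:1]`, a double bond joins N6 to C1, and N6 bears the other cyclopropyl group. C9-N6 forms and O5-C1 forms. C9-N2 drops to a single bond, and N6-C1 drops to a single bond. The ring of `C[N:2]1[O:5][CH2:1][N:6](C2CC2)[C@H:9]1C1CC1` is closed.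

The step drawn here, read from left to right, is a 1,3-dipolar cycloaddition of a nitrone to an imine.

How high is the barrier of this step, and how far does that height move with the kind of energy, the level and the medium? Here the level is ωB97M-V/def2-TZVP//B3LYP-D3(BJ)/def2-SVP in the gas phase, energies are told in electronic energy and a barrier is measured from the separated molecules, save where something else is named. Between the structures stands a barrier of 10.8 kcal/mol above the separated molecules, in electronic energy at ωB97M-V/def2-TZVP//B3LYP-D3(BJ)/def2-SVP in the gas phase.

What happens when the bare electronic energy gives way to other kinds of energy? Zero-point energy is the vibrational energy that a molecule keeps even in its lowest state. Counting it, the step has a barrier of 12.5 kcal/mol above the separated molecules, in electronic energy with zero-point energy at ωB97M-V/def2-TZVP//B3LYP-D3(BJ)/def2-SVP in the gas phase. Enthalpy comes next, with a barrier of 11.7 kcal/mol above the separated molecules, in enthalpy at ωB97M-V/def2-TZVP//B3LYP-D3(BJ)/def2-SVP in the gas phase. The harmonic treatment of free energy brings a barrier of 26.0 kcal/mol above the separated molecules, in free energy (harmonic, 1 atm) at ωB97M-V/def2-TZVP//B3LYP-D3(BJ)/def2-SVP in the gas phase. A change of standard state brings a barrier of 24.1 kcal/mol above the separated molecules, in free energy (harmonic, 1 M) at ωB97M-V/def2-TZVP//B3LYP-D3(BJ)/def2-SVP in the gas phase. The low modes can be treated separately, and the step then has a barrier of 26.3 kcal/mol above the separated molecules, in free energy (low modes after Grimme, 1 atm) at ωB97M-V/def2-TZVP//B3LYP-D3(BJ)/def2-SVP in the gas phase. With that treatment and the other standard state, the calculation arrives at a barrier of 24.4 kcal/mol above the separated molecules, in free energy (low modes after Grimme, 1 M) at ωB97M-V/def2-TZVP//B3LYP-D3(BJ)/def2-SVP in the gas phase.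

What do other levels make of the same geometries? On the geometries optimised at B3LYP-D3(BJ)/def2-SVP, the saddle point's and those of the minima on both sides, the barrier in electronic energy above the separated molecules in the gas phase comes to 7.8 kcal/mol at B3LYP-D3(BJ)/def2-SVP, 17.2 kcal/mol at B3LYP/6-31G(d), 13.3 kcal/mol at B3LYP-D3(BJ)/def2-TZVP, 10.8 kcal/mol at PBE0-D3(BJ)/def2-TZVP and 10.8 kcal/mol at ωB97M-V/def2-TZVP.

How does each stand against the level of the geometry itself? For the first comparison, in electronic energy in the gas phase, the change from B3LYP-D3(BJ)/def2-SVP to B3LYP/6-31G(d)//B3LYP-D3(BJ)/def2-SVP raises the barrier, counted from the separated molecules, by 9.4 kcal/mol. For the second, in electronic energy in the gas phase, the change from B3LYP-D3(BJ)/def2-SVP to B3LYP-D3(BJ)/def2-TZVP//B3LYP-D3(BJ)/def2-SVP raises the barrier, counted from the separated molecules, by 5.5 kcal/mol. For the third, in electronic energy in the gas phase, the change from B3LYP-D3(BJ)/def2-SVP to PBE0-D3(BJ)/def2-TZVP//B3LYP-D3(BJ)/def2-SVP raises the barrier, counted from the separated molecules, by 3.0 kcal/mol.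

What changes when the gas phase gives way to a continuum? The barrier, counted from the separated molecules, rises by 3.7 kcal/mol on the way from the gas phase into a conductor-like polarizable continuum model of acetonitrile, at B3LYP-D3(BJ)/def2-SVP, in electronic energy, and the barrier, counted from the separated molecules, rises by 3.1 kcal/mol on the way from the gas phase into the SMD (solvation model based on density) continuum model of acetonitrile, at B3LYP-D3(BJ)/def2-SVP, in electronic energy. For the second solvent, the barrier, counted from the separated molecules, rises by 1.9 kcal/mol on the way from the gas phase into a conductor-like polarizable continuum model of toluene, at B3LYP-D3(BJ)/def2-SVP, in electronic energy, and the barrier, counted from the separated molecules, rises by 2.0 kcal/mol on the way from the gas phase into the SMD (solvation model based on density) continuum model of toluene, at B3LYP-D3(BJ)/def2-SVP, in electronic energy.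

Where does the step lead?

The path closes with a reaction energy that comes to -11.3 kcal/mol between the minima at the two ends of the path, in electronic energy at B3LYP-D3(BJ)/def2-SVP in the gas phase.

The same path shows a reaction energy that comes to -17.5 kcal/mol between the minima at the two ends of the path, in electronic energy at ωB97M-V/def2-TZVP//B3LYP-D3(BJ)/def2-SVP in the gas phase.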